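On seeing `c1c2OC([C@H](O)[C@H](c2cc(c1)C#N)[N:9]1CCN(CC1)Cc1ccccc1)(C)C.N(C)C([CH2:7][Cl:6])=O>>c1cc2OC(C)(C)[C@H](O)[C@H](c2cc1C#N)[N+:9]1(CCN(CC1)Cc1ccccc1)[CH2:7]C(=O)NC.[Cl-:6]`, the forecaster thought of charge: two neutral partners should become a separated ion pair. The step is an SN2 attack on an alkyl halide by a tertiary amine. N9-C7 forms and C7-Cl6 breaks. N9 is a piperazine nitrogen, bonded to two carbons of that ring and to a carbon of the six-membered oxygen ring. The next carbon of that oxygen ring carries the hydroxyl group, and the other piperazine nitrogen carries a benzyl group. C7 stands between Cl6 and the amide carbonyl carbon of the chloroacetamide. In the product N9 bears a formal positive charge, and Cl6 is a chloride ion.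

The forecaster reasoned that this separation of charge would make the barrier a demanding one. The neighbouring amide carbonyl was expected to make attack at C7 easier than at a simple alkyl chloride. The forecaster judged that N9 should be a good donor. It reasoned that the groups around N9 should raise the barrier and keep the forming bond somewhat long. Contacts of the departing chloride with the amide hydrogen, and perhaps with the hydroxyl group, were expected to help at the saddle point. The forecaster assumed that the two partners would also lose some of their mutual attraction on reaching a rigid collinear arrangement. The forecaster concluded that these effects should partly offset one another. The forecaster pictured the carbon-chlorine bond as strongly stretched at the transition state. It expected the nitrogen-carbon bond to be largely formed and elongated by the groups around N9.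

The source of structures and energies is a neural network potential, OrbMol v2. Energies are gas-phase electronic energy, measured from the partners' complex, unless noted. How high is the step? The computation gives a 31.9 kcal/mol barrier. The blind forecast of 26.0 kcal/mol for the barrier lies 5.9 kcal/mol under the calculated value. One starting conformer stands behind the barrier.

Bond orders (Wiberg) and charges were taken from GFN2-xTB. The transition state has a bond order of 0.41 for N9-C7 in the transition state beside a bond order of 0.44 for C7-Cl6. For the new bond, the product shows an N9-C7 length of 1.53 Å in the path's last minimum, and the saddle point shows N9-C7 at 1.99 Å at the saddle point. The forecast of 2.00 Å for N9-C7 is 0.01 Å longer than the calculated value. For the bond to chlorine, the reactant shows C7-Cl6 of length 1.79 Å in the path's first minimum, and the saddle point shows C7-Cl6 of length 2.38 Å in the transition state. The guess of 2.40 Å for C7-Cl6 is 0.02 Å longer than the calculated value. The potential aims to copy ωB97M-V in def2-TZVPD.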